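Which bonds have to be made and which have to be broken in `C/[N:6]=[N+:5](\C)[N-:7]C.COC(=O)[CH:1]=[CH2:9]>>COC(=O)[C@@H:1]1[N:7](C)[N:5](C)[N:6](C)[CH2:9]1`? The step drawn here, read from left to right, is a 1,3-dipolar cycloaddition of an azimine to an alkene. On the left you have two molecules. The one labelled N6, N5 and N7 is an open chain of three nitrogens, and each of them carries a methyl group. You see a double bond N6-N5 in the drawing, a positive formal charge on the middle atom N5 and a negative formal charge on the end atom N7. The partner is an alkene with the double bond C9-C1: C9 is a methylene end, and C1 bears the methoxycarbonyl group. On the right you have one molecule, a saturated ring of five atoms, three of them nitrogen and two of them carbon. What is new on that side? Two bonds form: N6-C9 joins one end of the nitrogen chain to the methylene end, and N7-C1 joins the other end of the chain to the carbon that bears the ester group. And what is gone? N6-N5 drops to a single bond, and C9-C1 drops to a single bond. Both formal charges are gone from the drawing too. The product is drawn with one configuration at C1. Each reaction energy is the difference between the separate, relaxed molecules of the two sides: what the product side has, less what the reactant side has; everything here is at B3LYP-D3(BJ)/def2-SVP in the gas phase, the geometries and harmonic frequencies too; the class is one in which two molecules become one. A correction of +4.1 kcal/mol leads from this step's reaction energy of -31.5 kcal/mol in electronic energy to -27.4 kcal/mol with zero-point energy. Every vibration keeps some energy even at absolute zero, its zero-point energy; two molecules end as one, so free motion has turned into further vibrations, and the product side holds more zero-point energy. Class aside, over 22,029 computed steps in which two molecules become one, none larger than 28 non-hydrogen atoms, +4.5 kcal/mol is the median correction, and from +3.4 kcal/mol to +5.6 kcal/mol lie four in five; without a class to go by, the estimate is the electronic reaction energy plus 4.5 kcal/mol, give or take 1.1 kcal/mol. That margin comes from the classes counted, most of them cycloadditions, and holds less often outside them. Counting this class alone, 232 steps give a median correction of +4.6 kcal/mol, four in five between +4.2 kcal/mol and +5.1 kcal/mol; the step told here stands under that range. On a further step of the class the estimate of the reaction energy with zero-point energy is its electronic reaction energy plus 4.6 kcal/mol, give or take 0.5 kcal/mol, that range's farthest reach from its median; a margin here is on the correction alone, not on the reaction energy's own accuracy. On this step the coarser rule gives -27.0 kcal/mol against -27.4 kcal/mol computed: 0.4 kcal/mol apart, inside the coarser rule's margin of 1.1 kcal/mol. The class's rule, worked likewise: -31.5 kcal/mol plus 4.6 kcal/mol gives -26.9 kcal/mol, 0.5 kcal/mol from the computed -27.4 kcal/mol, inside the class's margin of 0.5 kcal/mol; on this step the rule by the count of molecules is the closer of the two; since the class's margin is the longer side of the class's range, a step beyond the end nearer the median can still lie inside that margin.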